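`CC[C:3](C(=O)OC)=[N+:4]=[N-:7].N#CC[C:6]#[CH:1]>>CC[C@:3]1(C(=O)OC)[N:4]=[N:7][C:6](CC#N)=[CH:1]1`

`COC(=O)[C:3](S(C)(=O)=O)=[N+:4]=[N-:7].N#CC[C:6]#[CH:1]>>COC(=O)[C@@:3]1(S(C)(=O)=O)[N:4]=[N:7][C:6](CC#N)=[CH:1]1`

Read from left to right, both reactions drawn here are of one class: each is a 1,3-dipolar cycloaddition of a diazo compound to an alkyne.

The two structures differ at one position: the group on C3 is an ethyl group in the ethyl member and a methylsulfonyl group, attached through its sulfur atom, in the methylsulfonyl member. In each member C3 is the diazo carbon. It also carries a methyl ester group and is bonded to the central nitrogen N4, which is bonded in turn to the terminal nitrogen N7. The partner is the same molecule in both members: a terminal alkyne whose C1 bears a hydrogen and whose C6 bears a cyanomethyl group. Two bonds form, C3-C1 and N7-C6, and no bond breaks as drawn. In the same step C3-N4 drops to a single bond and C1-C6 drops to a double bond. The changed group therefore stands directly on C3, an atom that gains a new bond. Each product is a five-membered ring made up of C3, N4, N7, C6 and C1, with one double bond between the two nitrogens and another between C6 and C1. In the product C3 is a saturated ring carbon with four different substituents: N4, C1, the ester group and the changed group. The cyanomethyl group remains on C6.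

Electronic energy and the gas phase apply to every barrier here; two barriers that lie 1.0 kcal/mol or less apart count as too close to call; the two barriers have the same kind of zero: the separated molecules; one set of geometries, from B3LYP-D3(BJ)/def2-SVP, serves both levels.

The ethyl member's barrier stands at 11.7 kcal/mol and the methylsulfonyl member's at 14.3 kcal/mol at B3LYP-D3(BJ)/def2-SVP, a gap of 2.6 kcal/mol with the ethyl member as the lower.

At B3LYP-D3(BJ)/def2-TZVP the barrier is 14.6 kcal/mol for the ethyl member and 18.3 kcal/mol for the methylsulfonyl member; between the two lies a gap of 3.7 kcal/mol, the ethyl member being the lower.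

Set against B3LYP-D3(BJ)/def2-SVP, B3LYP-D3(BJ)/def2-TZVP moves the ethyl member's barrier by +2.9 kcal/mol and the methylsulfonyl member's by +4.0 kcal/mol; the gap between the two, counted as the methylsulfonyl member's barrier less the ethyl member's, changes from +2.6 kcal/mol to +3.7 kcal/mol, by 1.1 kcal/mol.

For the 327 pairs counted in this class, which 313 reactions make up, the same change of level moves a barrier by 2.4 kcal/mol in the median and a pair's gap by 0.4 kcal/mol, sizes without sign; eight of ten gaps move by 1.0 kcal/mol or less; where the gap is called at B3LYP-D3(BJ)/def2-SVP, in 226 pairs, the order holds at B3LYP-D3(BJ)/def2-TZVP in 201, turns in 1 and is too close to call in 24; this pair is among those counted.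

Should a further pair of this class come up, the estimate of the gap at B3LYP-D3(BJ)/def2-TZVP is the gap at B3LYP-D3(BJ)/def2-SVP, to within 1.0 kcal/mol in eight cases of ten; against a gap's 0.4 kcal/mol, a barrier's own median move is 2.4 kcal/mol: twice as much or more; none of these numbers says how accurate either level is.

This pair's own move of the gap, 1.1 kcal/mol, lies beyond the 1.0 kcal/mol that covers eight cases of ten; the order of the two holds, with the ethyl member the lower at B3LYP-D3(BJ)/def2-SVP as at B3LYP-D3(BJ)/def2-TZVP.

How often such an estimate holds was counted on some computed cases of the class; for further cases it may hold less often.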